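`C[N:9](C)[CH2:8][C:6](N)(N)[OH:1]`

A ring of four reacting atoms, C6, O1, C8 and N9, stands at the saddle point of this step: `C[N:9](C)[CH2:8][C:6](N)(N)[OH:1]>>C[N:9](C)[C:6](N)(N)[CH2:8][OH:1]`. What changes in this step is this: a carbon-nitrogen bond forms, a carbon-oxygen bond forms, a carbon-nitrogen bond breaks and a carbon-oxygen bond breaks; the class of this step holds steps that start from one molecule, taken from two public data sets and computed anew, that share one pattern of such changes with it. The class takes in which changing bonds share an atom and leaves out all else in a structure; in size the members go up to 9 non-hydrogen atoms.

What is the reactant? It is one neutral molecule built on a chain of two carbons, C8 and C6. C8 is a methylene carbon bonded to C6 and to N9. N9 is the nitrogen of a dimethylamino group and bears two methyl groups besides C8. C6 carries two amino groups, the hydroxyl oxygen O1 and C8.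

Which bonds break? C6-O1 breaks, and the hydroxyl oxygen leaves C6. C8-N9 breaks, and the dimethylamino nitrogen leaves C8.

Which bonds form? C6-N9 forms between the carbon with the two amino groups and the dimethylamino nitrogen. C8-O1 forms between the methylene carbon and the hydroxyl oxygen.

What is new in the product, `C[N:9](C)[C:6](N)(N)[CH2:8][OH:1]`? C6 now bears the dimethylamino group beside its two amino groups, three nitrogens in all. C8 now bears the hydroxyl group.

The two barriers are taken from the minimum at the reactant end of the path; one level serves throughout, B3LYP-D3(BJ)/def2-SVP in the gas phase, for geometries and harmonic frequencies too; in this class one molecule passes through the saddle point. The energy that vibrations keep at absolute zero, the zero-point energy, differs between starting point and saddle point: that difference is added to the electronic barrier. This step's barrier: 83.4 kcal/mol in electronic energy, 78.5 kcal/mol with zero-point energy; the correction is -4.9 kcal/mol. 104 steps of the class are counted: their median correction is -4.0 kcal/mol, and four of five run from -4.6 kcal/mol to -2.8 kcal/mol; this step's correction lies under that range. On a further step of the class take 4.0 kcal/mol off the electronic barrier and keep a margin of 1.2 kcal/mol: that held in at least four of five counted steps. Here: 83.4 kcal/mol less 4.0 kcal/mol leaves 79.4 kcal/mol, against 78.5 kcal/mol computed: 0.9 kcal/mol apart, inside the margin; the margin is the longer of that range's two sides from the median, so a step beyond the end nearer the median can still lie inside it.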